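Which bonds have to be made in `CC[N:9]=[N+:4]=[N-:3].CCOC(=O)C[C:5]#[CH:7]>>CCOC(=O)C[c:5]1[n:9](CC)[n:4][n:3][cH:7]1`? N9-C5 and N3-C7 are the two that form, and no bond has to break. N9 is the azide nitrogen that carries the ethyl group, and N3 is the terminal nitrogen at the other end of the azide chain. C5 is the inner alkyne carbon, the one that carries the methylene arm leading to the ethyl ester, and C7 is the terminal alkyne carbon with its hydrogen.

What do the two new bonds close? Read around the product, the chain runs from C5 to N9, N4, N3 and C7 and back to C5, a five-membered ring. The ethyl group stays on N9, and the methylene arm stays on C5. N4-N3 and C5-C7, drawn in the reactants as a double and a triple bond, both stand in that ring. As drawn, from left to right, this step is a 1,3-dipolar cycloaddition of an azide to an alkyne.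

Where was the saddle point of this step found? It was located by optimisation at B3LYP-D3(BJ)/def2-SVP in the gas phase, and the minima on both sides were optimised there too. Each other level is a single point on those structures.

That leaves three open questions. What does going to each other level do to the barrier of this step? How high is the barrier at each level? And what is the reaction energy at each one? The level is B3LYP-D3(BJ)/def2-SVP in the gas phase and the energies are given in electronic energy, unless something else is named; a barrier is counted from the separated molecules.

The dispersion term comes up for inspection to begin with: at B3LYP-D3(BJ)/def2-SVP, in electronic energy, the D3(BJ) dispersion term lowers the barrier, counted from the separated molecules, by 7.9 kcal/mol. And with M06-2X/6-311+G(d,p)? With B3LYP-D3(BJ)/def2-SVP as the reference, M06-2X/6-311+G(d,p)//B3LYP-D3(BJ)/def2-SVP gives a barrier, counted from the separated molecules, that is 7.0 kcal/mol higher, in electronic energy in the gas phase. The same question goes to ωB97X-D/6-311+G(d,p), and with B3LYP-D3(BJ)/def2-SVP as the reference, ωB97X-D/6-311+G(d,p)//B3LYP-D3(BJ)/def2-SVP gives a barrier, counted from the separated molecules, that is 6.6 kcal/mol higher, in electronic energy in the gas phase.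

Now the barriers themselves. With the saddle point and the minima on both sides kept as optimised at B3LYP-D3(BJ)/def2-SVP, the barrier in electronic energy above the separated molecules in the gas phase comes to 10.3 kcal/mol at B3LYP-D3(BJ)/def2-SVP, 18.2 kcal/mol at B3LYP/def2-SVP, 17.3 kcal/mol at M06-2X/6-311+G(d,p) and 16.9 kcal/mol at ωB97X-D/6-311+G(d,p).

The remaining question concerns the two ends of the step, the azide and the alkyne on one side and the ring on the other. The level of the geometry comes with a -78.1 kcal/mol reaction energy at B3LYP-D3(BJ)/def2-SVP in the gas phase, in electronic energy, between the separate, relaxed molecules of the two sides. Beside it stands a -70.4 kcal/mol reaction energy at B3LYP/def2-SVP//B3LYP-D3(BJ)/def2-SVP in the gas phase, in electronic energy, between the separate, relaxed molecules of the two sides. Next comes a -77.0 kcal/mol reaction energy at M06-2X/6-311+G(d,p)//B3LYP-D3(BJ)/def2-SVP in the gas phase, in electronic energy, between the separate, relaxed molecules of the two sides. The last of the four levels yields a -79.0 kcal/mol reaction energy at ωB97X-D/6-311+G(d,p)//B3LYP-D3(BJ)/def2-SVP in the gas phase, in electronic energy, between the separate, relaxed molecules of the two sides.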